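Look at the bonds that have to be made and broken in `O=[N+]([O-])c1ccc([C@@H:8]2[CH:4]=[CH:9][CH2:3][CH:2]=[CH:5]2)cc1>>O=[N+]([O-])c1ccc(-[c:8]2[cH:4][cH:9][cH:3][cH:2][cH:5]2)cc1.[H][H]`: H8-H3 forms, and H8-C8 and C3-H3 break. That is one new bond and two lost ones, and all three involve hydrogen. Where do these two hydrogens sit? Read the labelled reactant and you find a six-membered ring of carbons running C8, C4, C9, C3, C2, C5 and back to C8. C8 carries H8 and the phenyl ring with the nitro group. C3 is the methylene carbon of the ring and carries H3 and a second hydrogen, which stays in place. Two ring atoms lie between those carbons on either side, C4 and C9 on one path, C5 and C2 on the other, so C8 and C3 stand opposite each other in the ring. And the double bonds? C4-C9 and C2-C5 are the two double bonds as drawn, and each of the carbons C4, C9, C2 and C5 keeps its single hydrogen. Now count: the reactant ring carries seven hydrogens and the product ring five, and the pair that leaves is H8 and H3. What happens to the ring once they are gone? It becomes a phenyl ring: C8-C4, C8-C5, C9-C3 and C3-C2 gain double-bond character, and C4-C9 and C2-C5 go down in bond order. The two hydrogens leave as dihydrogen, `[H][H]`, and what remains is `O=[N+]([O-])c1ccc(-[c:8]2[cH:4][cH:9][cH:3][cH:2][cH:5]2)cc1`, two phenyl rings joined through C8, with the nitro group para to that link on the other ring. How high is the barrier to this loss of hydrogen?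

Each number in a solvent rests on single points at the gas-phase geometries, in electronic energy at B3LYP-D3(BJ)/def2-SVP, and is set against the gas phase; the barrier is counted from the minimum at the reactant end of the path; up to 0.5 kcal/mol counts as about the same. For this step the calculation finds a barrier of 45.5 kcal/mol in the gas phase. Acetonitrile lowers the barrier by 0.3 kcal/mol in the conductor-like model and lowers it by 0.1 kcal/mol in SMD: both count as about the same as in the gas phase. Toluene lowers the barrier by 0.2 kcal/mol in the conductor-like model and raises it by 0.1 kcal/mol in SMD: both count as about the same as in the gas phase. In the conductor-like model the barrier comes out about the same in acetonitrile and in toluene: 0.1 kcal/mol apart. By charge is meant the IAO charge. The named atoms are the ring carbons C8, C4, C9, C3, C2 and C5 and the hydrogens H8 and H3, and at them H8-C8 and C3-H3 break, H8-H3 forms, and the ring bonds between those carbons change their order. At the transition state the named atoms bear 0.34 e less charge, signs aside, than at the reactant end of the path. In every 100 steps computed alike whose named atoms bear over 0.10 e less charge, signs aside, at the transition state, acetonitrile in the conductor-like model lowers the barrier in 30, raises it in 35 and leaves it about the same in 35: this step belongs to the 35 with about the same barrier; in SMD acetonitrile leaves this step's barrier about the same.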